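`CS/[CH:2]=[CH:4]/[CH:3]=[CH2:5].O=C[CH:1]=[CH2:8]`

At the saddle point the reacting atoms C1, C8, C2, C4, C3 and C5 form a ring of six atoms, and every bond that changes in this step lies within it. The diene `CS/[CH:2]=[CH:4]/[CH:3]=[CH2:5]` carries a methylthio group on C2 and ends in the methylene carbon C5. The alkene partner `O=C[CH:1]=[CH2:8]` carries its formyl group on C1, and C8 is its methylene end. In the product `CS[C@H:2]1[CH:4]=[CH:3][CH2:5][C@H:1](C=O)[CH2:8]1` the C5-C1 bond forms and the C2-C8 bond forms. Within the diene, C5-C3 drops to a single bond, C4-C2 drops to a single bond, and C3-C4 rises to a double bond. In the alkene partner, C1-C8 drops to a single bond. The transition state located for this pairing is exo, with the diene s-cis.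

The saddle point and the minima on both sides of it were optimised at B3LYP-D3(BJ)/def2-SVP in the gas phase, and every other level discussed below is a single point on those geometries. Two questions are open. How high is the barrier at each of the levels? And how much of the barrier at the geometry's own level belongs to the dispersion term? As to convention, energies are given in electronic energy at B3LYP-D3(BJ)/def2-SVP in the gas phase, unless something else is named, and a barrier is counted from the separated molecules.

At the level of the geometries the cycloaddition has a 10.8 kcal/mol barrier in electronic energy above the separated molecules at B3LYP-D3(BJ)/def2-SVP in the gas phase. A single point in the next basis set yields a 10.4 kcal/mol barrier in electronic energy above the separated molecules at B3LYP-D3(BJ)/6-31G(d)//B3LYP-D3(BJ)/def2-SVP in the gas phase. The third basis set within this series of levels gives a 15.3 kcal/mol barrier in electronic energy above the separated molecules at B3LYP-D3(BJ)/def2-TZVP//B3LYP-D3(BJ)/def2-SVP in the gas phase. With the other dispersion-corrected level the result is a 12.0 kcal/mol barrier in electronic energy above the separated molecules at PBE0-D3(BJ)/def2-TZVP//B3LYP-D3(BJ)/def2-SVP in the gas phase. Two levels remain, and both are written with their dispersion term left out. One of them returns a 21.3 kcal/mol barrier in electronic energy above the separated molecules at B3LYP/def2-SVP//B3LYP-D3(BJ)/def2-SVP in the gas phase. For the other the same step has a 20.9 kcal/mol barrier in electronic energy above the separated molecules at B3LYP/6-31G(d)//B3LYP-D3(BJ)/def2-SVP in the gas phase.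

The reaction energy can be put to the same levels. For the geometry's own level the calculation finds a -43.7 kcal/mol reaction energy in electronic energy between the separate, relaxed molecules of the two sides at B3LYP-D3(BJ)/def2-SVP in the gas phase. The triple-zeta single point of this series has a -35.3 kcal/mol reaction energy in electronic energy between the separate, relaxed molecules of the two sides at B3LYP-D3(BJ)/def2-TZVP//B3LYP-D3(BJ)/def2-SVP in the gas phase.

The shifts of the barrier against the geometry's own level are taken in the same order of levels. To begin, going from B3LYP-D3(BJ)/def2-SVP to B3LYP-D3(BJ)/6-31G(d)//B3LYP-D3(BJ)/def2-SVP, in electronic energy in the gas phase, moves the barrier, counted from the separated molecules, by 0.5 kcal/mol, which counts as about the same. Next, going from B3LYP-D3(BJ)/def2-SVP to B3LYP-D3(BJ)/def2-TZVP//B3LYP-D3(BJ)/def2-SVP, in electronic energy in the gas phase, raises the barrier, counted from the separated molecules, by 4.4 kcal/mol. Then, going from B3LYP-D3(BJ)/def2-SVP to PBE0-D3(BJ)/def2-TZVP//B3LYP-D3(BJ)/def2-SVP, in electronic energy in the gas phase, raises the barrier, counted from the separated molecules, by 1.1 kcal/mol. Finally, going from B3LYP-D3(BJ)/def2-SVP to B3LYP/6-31G(d)//B3LYP-D3(BJ)/def2-SVP, in electronic energy in the gas phase, raises the barrier, counted from the separated molecules, by 10.0 kcal/mol. On the second question, at B3LYP-D3(BJ)/def2-SVP, in electronic energy, the D3(BJ) dispersion term lowers the barrier, counted from the separated molecules, by 10.5 kcal/mol. Outside that comparison, ωB97M-V/def2-TZVP, which benchmarks usually find more accurate, gives this step a barrier of 17.6 kcal/mol and a reaction energy of -44.9 kcal/mol on the same geometries.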